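What happens to the barrier of a step like this one when the kind of calculation changes, and what should I allow for on the next step of the same sort?

Let us begin with the drawing: `N[CH2:9][NH:2][C:7](=O)O>>[H]/[N:2]=[CH:9]\N.O=[CH:7]O`. The reactant is a carbamic acid whose nitrogen, N2, carries an aminomethyl group. C9 is the methylene carbon of that group, and it bears an amino group, N2, H9 and one further hydrogen. N2 stands between C9 and C7 and has one hydrogen of its own. C7 is the acid carbon, with a doubly bonded oxygen and a hydroxyl group. The amino group therefore sits on one reacting carbon, and the two oxygens sit on the other. The molecule is an open chain, and the drawing shows no formal charges.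

By its class are meant the steps of two public data sets, computed anew, that share its pattern of bonds formed, broken and changed in order between the same elements.

Now take the bonds in turn. One molecule goes in and two come out. The C9-H9 bond breaks, and the N2-C7 bond breaks as well, which cuts the chain at N2. H9 passes to the acid carbon, where the C7-H9 bond forms as the one new bond. The C9-N2 bond rises to a double bond. At the saddle point the reacting atoms C9, N2, C7 and H9 form a ring of four atoms. The amino group on C9 and the two oxygens on C7 stay attached throughout, and none of their bonds stands among those that change. The products are formamidine, `[H]/[N:2]=[CH:9]\N`, whose new feature is the double bond between C9 and N2, and formic acid, `O=[CH:7]O`, in which C7 now bears the former H9 in place of N2.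

Geometries from B3LYP-D3(BJ)/def2-SVP; on them electronic energies in the gas phase, barriers from the minimum at the reactant end of the path. Between B3LYP/def2-SVP and B3LYP-D3(BJ)/def2-SVP this step's barrier moves by -0.4 kcal/mol: from 83.1 kcal/mol to 82.7 kcal/mol. Its class, 86 steps computed alike, has a median of -0.3 kcal/mol for that change, with eight of ten from -0.7 kcal/mol to +0.2 kcal/mol: this step lies inside that span. Between B3LYP/def2-SVP and B3LYP-D3(BJ)/def2-SVP the class's median move is small, -0.3 kcal/mol: on a next step of this class computed alike it is the allowance that counts: 0.5 kcal/mol around the barrier at B3LYP/def2-SVP with the median added, as in eight of ten or more of these steps. On this step itself 83.1 kcal/mol with the median added gives 82.8 kcal/mol, 0.1 kcal/mol from the 82.7 kcal/mol at B3LYP-D3(BJ)/def2-SVP: within that allowance; with nothing added the two barriers lie 0.4 kcal/mol apart; this step is one of the 86 steps counted.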